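`C=[C:5](/[N:6]=[C:7](\C)O)[C:3](C)=O`

Four reacting atoms, C3, C5, N6 and C7, make up the ring at the saddle point of this step: `C=[C:5](/[N:6]=[C:7](\C)O)[C:3](C)=O>>C=[C:5]=[N:6][C:7](C)(O)[C:3](C)=O`. The steps of one class all share one pattern of changing bonds between the same elements; in this step a carbon-carbon bond forms, a carbon-carbon bond breaks, a carbon-nitrogen single bond becomes a double bond and a carbon-nitrogen double bond becomes a single bond; the members are steps that start from one molecule, taken from two public data sets and computed anew. Membership goes by the changing bonds and by which of them share an atom, not by what else the molecule bears; the largest member has 10 non-hydrogen atoms.

Reading the reactant from the middle: C5 has three neighbours, a terminal methylene carbon on a double bond, N6 on a single bond and C3 on a single bond. C3 is a carbonyl carbon, bearing a methyl group and a doubly bonded oxygen. N6 carries no hydrogen and is doubly bonded to C7. C7 bears a methyl group and a hydroxyl group. The whole thing is one neutral open-chain molecule with no formal charges.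

Now the bonds. C7-C3 forms and C3-C5 breaks, so C3 changes partner from C5 to C7. C5-N6 rises to a double bond, and C7-N6 drops to a single bond. New in the product: C5 stands between two double bonds, one to the methylene carbon and one to N6, and bears nothing else. C7 now has four single bonds, to its methyl group, its hydroxyl group, N6 and C3.

Measured from the minimum at the reactant end of the path, the two barriers share one level, B3LYP-D3(BJ)/def2-SVP in the gas phase, which also gave geometries and harmonic frequencies; in this class one molecule passes through the saddle point. A barrier with zero-point energy is the electronic barrier plus the change in the energy that vibrations retain at absolute zero. The electronic barrier of this step, 90.4 kcal/mol, becomes 87.5 kcal/mol with zero-point energy: the correction amounts to -2.9 kcal/mol. Among 139 steps of this class the correction runs from -3.7 kcal/mol to -1.7 kcal/mol in four cases of five, with -2.6 kcal/mol as its median; the step told here lies inside that range. A margin of 1.1 kcal/mol around the electronic barrier less 2.6 kcal/mol took in at least four in five of these steps: keep it for a further step. On this step the rule predicts 87.8 kcal/mol, the calculation finds 87.5 kcal/mol, 0.3 kcal/mol away, inside the margin.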